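`CC[C:5](=[O:7])/[C:2](C=O)=[C:4](/C)[O:3][SiH:8](C)C`

The one position that varies in this series is C2, and six groups are tried on it: formyl, trifluoromethyl, fluoro, chloro, difluoromethyl and methyl. The rest of the reactant stays as drawn from member to member. The formyl member can stand as the example: `CC[C:5](=[O:7])/[C:2](C=O)=[C:4](/C)[O:3][SiH:8](C)C>>CC/[C:5]([O:7][SiH:8](C)C)=[C:2](\C=O)[C:4](C)=[O:3]`. Neither side of this reaction holds a ring as drawn. The reacting atoms lie along an open chain that runs from O7 through C5, C2 and C4 to O3, with Si8 attached at the O3 end and bearing one hydrogen and two methyl groups.

What all six members share is the move of Si8 from one oxygen to the other. O7-Si8 forms and O3-Si8 breaks in the same step. Along the chain between them, C5-C2 rises to a double bond and C4-O3 rises to a double bond, while O7-C5 drops to a single bond and C2-C4 drops to a single bond. The two sides of the reaction therefore hold the same kinds of bond, with the roles of C5 and C4 exchanged. C5 carries an ethyl group throughout, and C4 carries a methyl group throughout.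

The varied group sits in the middle of this chain. C2 is joined to both C5 and C4, yet it is neither the atom that takes up silicon nor the atom that gives it up. The members fall into two groups by the atom attached to C2. The fluoro member `CC[C:5](=[O:7])/[C:2](F)=[C:4](/C)[O:3][SiH:8](C)C` and the chloro member `CC[C:5](=[O:7])/[C:2](Cl)=[C:4](/C)[O:3][SiH:8](C)C` place a halogen directly on C2. The other four place a carbon atom there. In the formyl member that carbon bears a hydrogen and a double bond to oxygen. In the trifluoromethyl member `CCC(=O)/C(=C(/C)O[SiH](C)C)C(F)(F)F` it bears three fluorine atoms, in the difluoromethyl member `CCC(=O)/C(=C(/C)O[SiH](C)C)C(F)F` two fluorine atoms and a hydrogen, and in the methyl member `CCC(=O)/C(C)=C(/C)O[SiH](C)C` three hydrogens.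

Several questions are open at this point. How high is the barrier to moving Si8 for each group? Do the two halogen members stand apart from the four carbon-bound groups? Which other quantity changes from member to member along with the barrier?

For all the energies that come, barriers are counted from the reactant at its lowest located minimum; unless something else is named they are given in electronic energy, in the gas phase, at ωB97M-V/def2-TZVP//B3LYP-D3(BJ)/def2-SVP. Among the carbon-bound groups, the calculation has it that the barrier in electronic energy above the reactant at its lowest located minimum at ωB97M-V/def2-TZVP//B3LYP-D3(BJ)/def2-SVP in the gas phase for the formyl member, 4.9 kcal/mol, and that for the trifluoromethyl member, 5.3 kcal/mol, are about the same. The other pair of that group comes next: the barrier in electronic energy above the reactant at its lowest located minimum at ωB97M-V/def2-TZVP//B3LYP-D3(BJ)/def2-SVP in the gas phase for the difluoromethyl member, 6.2 kcal/mol, and that for the methyl member, 5.7 kcal/mol, are about the same. For the two halogens attached directly to C2, the computed result is that the barrier in electronic energy above the reactant at its lowest located minimum at ωB97M-V/def2-TZVP//B3LYP-D3(BJ)/def2-SVP in the gas phase for the fluoro member, 9.8 kcal/mol, is higher than that for the chloro member, 7.0 kcal/mol. Across the six members the calculation spans a range of 4.9 kcal/mol between the lowest and the highest value of the barrier in electronic energy above the reactant at its lowest located minimum at ωB97M-V/def2-TZVP//B3LYP-D3(BJ)/def2-SVP in the gas phase in the series.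

Does the reaction energy change along with the barrier? For the two halogen members the calculation yields a reaction energy for the fluoro member of 0.0 kcal/mol in electronic energy between the separate, relaxed molecules of the two sides at ωB97M-V/def2-TZVP//B3LYP-D3(BJ)/def2-SVP in the gas phase and a reaction energy for the chloro member of -0.1 kcal/mol in electronic energy between the separate, relaxed molecules of the two sides at ωB97M-V/def2-TZVP//B3LYP-D3(BJ)/def2-SVP in the gas phase. Among the carbon-bound groups there stand a reaction energy for the formyl member of -0.4 kcal/mol in electronic energy between the separate, relaxed molecules of the two sides at ωB97M-V/def2-TZVP//B3LYP-D3(BJ)/def2-SVP in the gas phase and a reaction energy for the trifluoromethyl member of -0.3 kcal/mol in electronic energy between the separate, relaxed molecules of the two sides at ωB97M-V/def2-TZVP//B3LYP-D3(BJ)/def2-SVP in the gas phase. The remaining two come out as a reaction energy for the difluoromethyl member of -0.1 kcal/mol in electronic energy between the separate, relaxed molecules of the two sides at ωB97M-V/def2-TZVP//B3LYP-D3(BJ)/def2-SVP in the gas phase and a reaction energy for the methyl member of 0.9 kcal/mol in electronic energy between the separate, relaxed molecules of the two sides at ωB97M-V/def2-TZVP//B3LYP-D3(BJ)/def2-SVP in the gas phase.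

A second quantity is the geometry of the saddle point. How far does Si8 stand from each of the two oxygens? The optimised structures have lengths of 1.92 Å for O7-Si8 and 1.90 Å for O3-Si8 at the transition state of the methyl member, and lengths of 1.93 Å for O7-Si8 and 1.91 Å for O3-Si8 at the transition state of the trifluoromethyl member. Beside these stand lengths of 1.94 Å for O7-Si8 and 1.91 Å for O3-Si8 at the transition state of the difluoromethyl member, and lengths of 1.94 Å for O7-Si8 and 1.92 Å for O3-Si8 at the transition state of the fluoro member. Within a single member, the two distances compare as follows for the formyl group: O7-Si8 at the transition state of the formyl member, 1.94 Å, and O3-Si8, 1.92 Å, are about the same. For the chloro group, O7-Si8 at the transition state of the chloro member, 1.94 Å, and O3-Si8, 1.92 Å, are about the same.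

The last quantity is bond order, and the bond orders are of Wiberg's kind, in the IAO basis, at B3LYP-D3(BJ)/def2-SVP. How far have the two bonds to Si8 come at the saddle point? In the calculation, the two forming and breaking bonds have made 48% of their change in bond order on average at the transition state of the difluoromethyl member. For the formyl group, the two forming and breaking bonds have made 49% of their change in bond order on average at the transition state of the formyl member. And how evenly do the bonds change? The computed structures carry a synchronicity of 0.77 at the transition state of the fluoro member, and a synchronicity of 0.76 at the transition state of the methyl member. Over the series as a whole, the transition state is central in all six members.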